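`C[C:4](=[CH2:7])[CH-:5][N+:1](C)=[CH2:2]`

Two methylene ends, C2 and C7, stand at the termini of the open chain in `C[C:4](=[CH2:7])[CH-:5][N+:1](C)=[CH2:2]>>C[C:4]1=[CH:5][N:1](C)[CH2:2][CH2:7]1`. The step drawn here, read from left to right, is a 1,5-electrocyclisation of a C-vinyl azomethine ylide. In the reactant, C2 is doubly bonded to the positively charged N1, which also carries a methyl group and is singly bonded to C5. C5 bears one hydrogen and the formal negative charge; its other neighbour is C4, which carries a methyl group and is doubly bonded to C7. The product is a neutral five-membered ring made up of N1, C2, C7, C4 and C5. The one new sigma bond is C2-C7, which joins the two methylene ends, and no bond between labelled atoms is gone. N1-C2 drops to a single bond and C4-C7 drops to a single bond, while C5-C4 rises to a double bond. By reaction energy is meant the difference between the reactant and the product, each at its lowest located minimum; both levels are run on one set of geometries, from B3LYP-D3(BJ)/def2-SVP; electronic energies in the gas phase are used throughout. For this step the calculation gives a reaction energy of -41.4 kcal/mol at M06-2X/def2-TZVP and of -44.8 kcal/mol at ωB97M-V/def2-TZVP; that is a shift of -3.4 kcal/mol. Within the class, over 124 counted steps, the shift has its median at -3.5 kcal/mol; -4.4 kcal/mol to -2.1 kcal/mol holds eight of ten; this step, one of those counted, lies inside that span. For a further step of this class, the reaction energy at ωB97M-V/def2-TZVP is estimated as the one at M06-2X/def2-TZVP less 3.5 kcal/mol, usually to within 1.4 kcal/mol (how far the span above reaches from its median); what the margin covers is the shift's spread among the counted steps, not the error of either level. Worked on this step, -41.4 kcal/mol less 3.5 kcal/mol makes -44.9 kcal/mol, against -44.8 kcal/mol at ωB97M-V/def2-TZVP, 0.1 kcal/mol away, inside the margin.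

How often such an estimate holds was counted on some computed cases of the class; for further cases it may hold less often.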